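What happens when `[N-]=[N+]=NS(=O)(=O)c1ccccc1` meets `C#CC`?

Good question, and we can begin at the reactant end of the path, with the two molecules as drawn. Read the labels there. In `O=S(=O)(c1ccccc1)[N:3]=[N+:4]=[N-:6]` a chain of three nitrogens runs N3, N4, N6. N3 is bonded to the sulfur of the phenylsulfonyl group, N4 carries the formal plus charge, and N6, at the free end of the chain, carries the formal minus charge. In `C[C:9]#[CH:1]` C1 is the terminal carbon with its hydrogen, C9 carries the methyl group, and a triple bond joins the two. Here is the whole change as drawn: `O=S(=O)(c1ccccc1)[N:3]=[N+:4]=[N-:6].C[C:9]#[CH:1]>>C[c:9]1[n:6][n:4][n:3](S(=O)(=O)c2ccccc2)[cH:1]1`.

As drawn, from left to right, this step is a 1,3-dipolar cycloaddition of an azide to an alkyne.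

Look at the right-hand side and count the atoms of the new ring: N3, N4, N6, C9 and C1, five in all. Two bonds must form to close it, N3-C1 and N6-C9. So the nitrogen with the sulfonyl group goes to the terminal carbon, and the free end of the chain goes to the carbon with the methyl group. In the drawn ring, C1 stands between N3 and C9 and keeps its hydrogen.

What remains open goes to the calculation. Energies are given in electronic energy at B3LYP-D3(BJ)/def2-SVP in the gas phase and a barrier is counted from the complex of the two partners, unless something else is named. The bond orders are of Wiberg's kind, in the IAO basis and the charges are IAO charges.

Where on the path does the transition state lie? The transition state is reached at 29% of the stretch of the path in which the bonds change. How far have the bond changes come there? Judged by how far the bond changes have come at the transition state, 23% on average (under 40% early, over 60% late), the transition state is early; the per cent of the stretch says where it lies on the way, which is another measure. Which of the two new bonds has come further at that point? N3-C1 and N6-C9 are about equally far along at the transition state. How high does the transition state stand? The climb comes out as a 19.8 kcal/mol barrier above the complex of the two partners, in electronic energy at B3LYP-D3(BJ)/def2-SVP in the gas phase. Beside it stands a 22.5 kcal/mol barrier above the complex of the two partners, in electronic energy at ωB97M-V/def2-TZVP//B3LYP-D3(BJ)/def2-SVP in the gas phase.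

Now stay with C1, C9, N3 and N6, the atoms that the new bonds join. In the calculation, once 52% of the stretch of the path in which the bonds change lies behind, the electronic energy at B3LYP-D3(BJ)/def2-SVP in the gas phase has come to 11.4 kcal/mol above the complex of the two partners; N3-C1 measures 1.93 Å (bond order 0.59), N6-C9 measures 1.94 Å (0.61).

Do N3-C1 and N6-C9 change together or one after the other? Along the path N3-C1 and N6-C9 change together.

N3-C1 and N6-C9 are still the bonds to read. On the computed path, once 96% of the stretch of the path in which the bonds change lies behind, the electronic energy at B3LYP-D3(BJ)/def2-SVP in the gas phase has come to 46.3 kcal/mol below the complex of the two partners; N3-C1 measures 1.47 Å (bond order 1.13), N6-C9 measures 1.44 Å (1.19).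

Note that the point at 96% of that stretch is not the path's end: its energy stands 15.5 kcal/mol above the minimum at the product end of the path. The calculation gives a reaction energy that comes to -61.8 kcal/mol between the minima at the two ends of the path, in electronic energy at B3LYP-D3(BJ)/def2-SVP in the gas phase.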